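Student: How does the path of this rearrangement run, and how high is its barrier?

Start with what is drawn. The reactant is `Fc1ccc([C@@H:4]([CH2:2][CH:6]=[CH2:3])[CH:5]=[CH2:1])cc1`, the product `Fc1ccc(/[CH:4]=[CH:5]/[CH2:1][CH2:3][CH:6]=[CH2:2])cc1`. C4 is a saturated carbon that carries three carbon groups: the para-fluorophenyl ring, the vinyl group made of C5 and C1, and the methylene C2. C2 leads on to the second alkene, made of C6 and C3. C1 and C3 are the two terminal alkene carbons. In the product the ring carbon is still bonded to C4, but C4 is now an alkene carbon.

Now the bonds. C2-C4 breaks. C3-C1 forms. C4-C5 rises to a double bond and C6-C2 rises to a double bond. C5-C1 drops to a single bond and C3-C6 drops to a single bond. At the transition state the reacting atoms form a ring of six atoms, and the shape studied is the boat.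

What would one expect from the structures alone? A forecaster reasoned that the aryl ring on C4 should stabilise the character developing at C4 as its bond to C2 stretches. It reasoned that breaking would therefore run ahead of forming. The forecaster thought that the product's double bond next to the aryl ring should make the step release energy. From this and from the uneven bond changes it expected an early transition state. For the barrier, the forecaster argued that the aryl group should help, and that the boat shape should cost more than a chair would. It also expected a single transition state with no intermediate on the way.

Now follow the path. Two conventions come beforehand: unless something else is named, an energy here is an electronic energy at B3LYP-D3(BJ)/def2-SVP in the gas phase, and a barrier is counted from the minimum at the reactant end of the path; and bond orders are Wiberg bond orders in the IAO basis.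

Look at the top of the path and at the two sigma bonds there: at 49% of the stretch of the path in which the bonds change the electronic energy at B3LYP-D3(BJ)/def2-SVP in the gas phase is 34.1 kcal/mol above the minimum at the reactant end of the path, with C3-C1 at 2.34 Å (bond order 0.32), C2-C4 at 2.28 Å (0.35). On where the saddle point lies, the blind forecast that the transition state would be early does not hold: judged by how far the bond changes have come, the transition state is central.

The height of that point is the path's own barrier: the calculation gives a barrier of 34.1 kcal/mol in electronic energy above the minimum at the reactant end of the path at B3LYP-D3(BJ)/def2-SVP in the gas phase. A second energy evaluation on the same geometries yields a barrier of 43.3 kcal/mol in electronic energy above the minimum at the reactant end of the path at ωB97M-V/def2-TZVP//B3LYP-D3(BJ)/def2-SVP in the gas phase. The blind forecast of 36.0 kcal/mol for the barrier in electronic energy above the minimum at the reactant end of the path at B3LYP-D3(BJ)/def2-SVP in the gas phase was 1.9 kcal/mol too high, which counts as a hit.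

Which of the two sigma bonds moves ahead of the other? As for the sequence, the blind forecast that C2-C4 would change before C3-C1 along the path holds: along the path C3-C1 lags behind C2-C4.

Then go on toward the product end and look again at the same two bonds, now with C1 and C3 close to each other and C2 away from C4: at 97% of the stretch of the path in which the bonds change the electronic energy at B3LYP-D3(BJ)/def2-SVP in the gas phase is 12.1 kcal/mol above the minimum at the reactant end of the path, with C3-C1 at 1.71 Å (bond order 0.89), C2-C4 at 2.66 Å (0.03).

Is there any resting place between the two ends? Regarding the form of the path, the blind forecast that the path would run in one stage holds: the path runs in one stage.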